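The bonds to make in `N#C[c:9]1[cH:3][cH:5]o[cH:6]1.c1csc([CH:2]=[O:4])c1>>N#C[C:9]1=[CH:3][C@H:5]2O[C@@H:6]1[O:4][C@@H:2]2c1cccs1` are C5-C2 and C6-O4. Four bonds change order: C3-C9, C5-C3, C9-C6 and C2-O4. As drawn, from left to right, this step is a hetero-Diels-Alder reaction of a diene with a heterodienophile.

The diene is the furan `N#C[c:9]1[cH:3][cH:5]o[cH:6]1`. Its ring runs from C9 to C3, on to C5, through the ring oxygen to C6, and back to C9. C5 and C6 are the two carbons bonded to the ring oxygen, and each bears one hydrogen. C3 bears one hydrogen as well. C9 bears the cyano group and stands between C3 and C6. The heterodienophile is the aldehyde `[O:4]=[CH:2]c1cccs1`. Its carbon, C2, bears one hydrogen and a thiophene ring, attached through a ring carbon next to the sulfur. Its oxygen is O4.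

The pairing as drawn joins C2 to C5, the furan carbon next to C3. O4 goes to C6, the furan carbon next to the cyano-bearing C9. C2-O4 drops to a single bond. With the furan drawn in alternating bonds, C5-C3 and C9-C6 each drop to a single bond, and C3-C9 rises to a double bond.

In `N#C[C:9]1=[CH:3][C@H:5]2O[C@@H:6]1[O:4][C@@H:2]2c1cccs1` the new ring runs through C5, C3, C9, C6, O4 and C2, and the furan oxygen bridges C5 and C6. C5 now bears a hydrogen, the bridging oxygen, C3 and C2. C6 bears a hydrogen, the bridging oxygen, O4 and C9. C2 bears its hydrogen, its thiophene ring, O4 and C5. C9 still bears the cyano group, and C3 still bears its hydrogen. The drawn product has defined stereocentres at C5, C6 and C2.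

Electronic energies in the gas phase, barriers from the separated molecules; both levels on geometries from B3LYP-D3(BJ)/def2-SVP. +1.3 kcal/mol: by so much this step's barrier moves from B3LYP-D3(BJ)/def2-SVP, 28.3 kcal/mol, to ωB97M-V/def2-TZVP, 29.6 kcal/mol. Eight of ten of the 638 steps of its class computed alike show a move between +1.3 kcal/mol and +9.4 kcal/mol, with a median of +5.2 kcal/mol: this step lies at the lower edge of that span. The barrier at B3LYP-D3(BJ)/def2-SVP with the class's median added came within 4.2 kcal/mol of the barrier at ωB97M-V/def2-TZVP in eight of ten or more of these steps: allow for as much on a next step of the class. Tried on this step: 33.5 kcal/mol expected, 29.6 kcal/mol found at ωB97M-V/def2-TZVP: off by 3.9 kcal/mol, inside the allowance.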